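On both sides of this step every bond stays in place, and the benzene ring keeps its amide while the fused bicycle keeps its fluorobenzyl amide. Here is the molecule: `c1(Cl)c(cc(cc1)C([NH:3][c:1]1ccc[cH:9][c:4]1-[c:5]1[n:2]2c(nc[cH:7]1)c(C(NCc1ccc(F)cc1)=O)c[n:6]2)=O)Cl`. You asked: how much energy does the benzene ring need to swing past the bicycle? The moving part is C4-C5. The step is the passage of two joined aromatic rings through one plane. Of the four atoms beside the axis, C9 bears a hydrogen, C1 bears a nitrogen substituent, C7 bears a hydrogen and N2 belongs to a fused ring. Going through the plane brings C1 past C7 and C9 past N2. The source of both geometries and energies is OrbMol v2, a neural network potential.

The forecaster began from the flat form and judged the press of the amide nitrogen N3 against H7 to be the main clash, like an ortho-substituted biphenyl passing a hydrogen. On the other side, H9 passing N2 and reaching toward the lone pair of N6 seemed mild, perhaps slightly attractive. The start was pictured as strongly twisted, somewhat beyond a plain biphenyl, since the ortho amide could not lie in the plane of the bicycle. The forecaster also placed the hydrogen on N3 leaning toward N2 and N6, with the dichlorobenzoyl group lying over the electron-poor heteroaromatic face. Reaching the plane was expected to lose this contact and stacking while gaining some conjugation between the rings. Splaying of the angles at C4 and C5, and rotation of the amide out of the phenyl plane, were taken to ease N3 past H7 and soften the climb. Weighing all this, the forecaster committed to a moderate barrier.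

Now for what the calculation found. The twist of one ring against the other moves from about 65° through 4° in the transition state to about 55°. The forecast of 55° for the twist at the start was about 10° too narrow. The potential approximates ωB97M-V/def2-TZVPD. At the transition state the dihedral angle C1-C4-C5-N2 comes to 175°. At the transition state, where C1 meets C7, N3···H7 is down to 2.13 Å. Where C9 passes N2, H9···N6 closes to 1.99 Å at the saddle point. C4-C5 runs from 1.48 Å through 1.50 Å in the transition structure to 1.48 Å. At the transition state the angle C4-C5-N2 comes to 122°; it is 120° before the turn and 119° after the turn. Barriers start from the first minimum, in gas-phase electronic energy. The answer to your question is that the ring must climb a 15.1 kcal/mol barrier. The path was traced from a single initial conformer. The guess for the barrier, 10.5 kcal/mol, lay 4.6 kcal/mol too low. The second minimum sits 4.3 kcal/mol above the first. From there the ring needs 10.8 kcal/mol for the reverse step. Only this passage was computed, not the one that brings C1 past N2.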